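A: Start with the drawn reactant, `C#C[CH:4](O)[C-:5]=[NH2+:7]`. C4 bears a hydroxyl group, an ethynyl group and the hydrogen H4. Its neighbour C5 is drawn with a negative formal charge and a double bond to N7, which holds two hydrogens and a positive formal charge.

B: And the product?

A: `C#C/[C:4](O)=[CH:5]/[NH2:7]`. The former H4 now sits on C5, N7 is a neutral amino group, and the formal charges are gone. C4 keeps its hydroxyl and ethynyl groups.

B: So the hydrogen moves to the adjacent carbon. Name the bonds.

A: C4-H4 breaks. C5-H4 forms. C4-C5 rises to a double bond. N7-C5 drops to a single bond.

B: What does the saddle point look like?

A: At the saddle point the reacting atoms C4, C5 and H4 form a ring of three atoms.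

B: How high is the climb to that ring, and what does the step give back? You need a convention before any energy.

A: Here it is: unless something else is named, an energy here is an electronic energy at B3LYP-D3(BJ)/def2-SVP in the gas phase, and a barrier is counted from the minimum at the reactant end of the path. For the shift of H4 the calculation gives a barrier of 21.2 kcal/mol in electronic energy above the minimum at the reactant end of the path at B3LYP-D3(BJ)/def2-SVP in the gas phase. Between the ends of the path it gives a reaction energy of -40.9 kcal/mol in electronic energy between the minima at the two ends of the path at B3LYP-D3(BJ)/def2-SVP in the gas phase.

B: Those are the values at the level where the structures were optimised. What happens with the same functional minus its dispersion term, as a single point on each of those structures?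

A: There the calculation gives a barrier of 20.9 kcal/mol in electronic energy above the minimum at the reactant end of the path at B3LYP/def2-SVP//B3LYP-D3(BJ)/def2-SVP in the gas phase. For the shift, going from B3LYP-D3(BJ)/def2-SVP to B3LYP/def2-SVP//B3LYP-D3(BJ)/def2-SVP, in electronic energy in the gas phase, moves the barrier, counted from the minimum at the reactant end of the path, by 0.3 kcal/mol, which counts as about the same. The step itself comes out with a reaction energy of -41.0 kcal/mol in electronic energy between the minima at the two ends of the path at B3LYP/def2-SVP//B3LYP-D3(BJ)/def2-SVP in the gas phase.

B: And with the other functional and the other basis set?

A: Again single points on the same set of structures; the calculation gives a barrier of 23.9 kcal/mol in electronic energy above the minimum at the reactant end of the path at ωB97M-V/def2-TZVP//B3LYP-D3(BJ)/def2-SVP in the gas phase. The step comes out with a reaction energy of -35.4 kcal/mol in electronic energy between the minima at the two ends of the path at ωB97M-V/def2-TZVP//B3LYP-D3(BJ)/def2-SVP in the gas phase.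

B: Which way does that barrier move against the first value?

A: By the calculation, going from B3LYP-D3(BJ)/def2-SVP to ωB97M-V/def2-TZVP//B3LYP-D3(BJ)/def2-SVP, in electronic energy in the gas phase, raises the barrier, counted from the minimum at the reactant end of the path, by 2.7 kcal/mol.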